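`COC(=O)[C:10]1=[C:9](c2cccnc2)[O:8][C:3](=[O:7])[C:6]1=[O:2]`

What exactly happens in this step, atom by atom, and what should I make of its barrier?

Read the groups off the labelled drawing, where an ester group sits on C10 and a pyridine ring on C9: `COC(=O)[C:10]1=[C:9](c2cccnc2)[O:8][C:3](=[O:7])[C:6]1=[O:2]>>COC(=O)[C:10]([C:9](c1cccnc1)=[O:8])=[C:6]=[O:2].[C-:3]#[O+:7]`.

The step drawn here, read from left to right, is a loss of carbon monoxide from a furan-2,3-dione to an alpha-oxoketene.

The reactant holds one five-membered ring of four carbons and one oxygen. Going round it, C10 is double-bonded to C9, C9 is singly bonded to the ring oxygen O8, O8 to the carbonyl carbon C3, C3 to the neighbouring carbonyl carbon C6, and C6 back to C10. The two carbonyl carbons are therefore adjacent: C3 bears O7 and stands between O8 and C6, and C6 bears O2 and stands between C3 and C10. The ester on C10 is a methyl ester, attached through its carbonyl carbon. The pyridine ring is joined to C9 through a ring carbon with one further carbon between it and the ring nitrogen. Neither C9 nor C10 bears a hydrogen.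

Now the changes. Two bonds break, O8-C3 and C3-C6, and these are the two bonds that hold C3 in the ring. C3 leaves with O7, and C3-O7 rises to a triple bond; as drawn in `[C-:3]#[O+:7]`, C3 carries a formal negative charge and O7 a formal positive one. In the atoms left behind, O8-C9 rises to a double bond, C10-C9 drops to a single bond, and C6-C10 rises to a double bond. The product `COC(=O)[C:10](=[C:6]=[O:2])[C:9](=[O:8])c1cccnc1` is open-chain. New in it are a ketone carbonyl at C9, which bears O8 and the pyridine ring, and a ketene unit running from C10 through C6 to O2, with C10 now bearing the ester group, C9 and C6.

Geometries from B3LYP-D3(BJ)/def2-SVP; on them electronic energies in the gas phase, barriers from the reactant at its lowest located minimum.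

-4.4 kcal/mol: by so much this step's barrier moves from B3LYP-D3(BJ)/def2-SVP, 30.1 kcal/mol, to B3LYP-D3(BJ)/def2-TZVP, 25.7 kcal/mol.

For that change the class's median is -3.4 kcal/mol over 219 steps computed alike; eight of ten lie between -4.3 kcal/mol and -2.9 kcal/mol; this step lies under the lower end of that span.

What to allow for on a next step of this class computed alike: 0.9 kcal/mol around the barrier at B3LYP-D3(BJ)/def2-SVP with the class's median added, as in eight of ten or more of these steps.

Tried on this step: 26.7 kcal/mol expected, 25.7 kcal/mol found at B3LYP-D3(BJ)/def2-TZVP: off by 1.0 kcal/mol, outside the allowance.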